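I start with what the forecaster had in front of it: the structures, the bonds that change, the level, the medium and the question asked. It had no number from the calculation. I write the step down the same way: `O=C1CC[N+:1](=[CH2:6])[N-:7]1.C[C:9](CO)=[CH2:3]>>C[C@@:9]1(CO)[N:7]2C(=O)CC[N:1]2[CH2:6][CH2:3]1`. The step drawn here, read from left to right, is a 1,3-dipolar cycloaddition of an azomethine imine to an alkene. Partner A is `[CH2:6]=[N+:1]1CCC(=O)[N-:7]1`, which bears N1, C6 and N7, and partner B is `[CH2:3]=[C:9](C)CO`, which bears C3 and C9.

I read the drawing before anything else. Partner A is a ring with a carbonyl group in it. N1 carries the formal positive charge and a double bond to C6. C6 is a methylene end outside the ring. N7 carries the formal negative charge, and it is bonded to N1 and to the carbonyl carbon. Two methylene groups link the carbonyl carbon back to N1. Partner B is simpler. C3 is the terminal methylene end of its double bond. C9 holds a methyl group and a hydroxymethyl group. Two bonds must form: C6-C3 and N7-C9. C6-N1 drops to a single bond. C3-C9 drops to a single bond. In the product, C9 carries the methyl group, the hydroxymethyl group, N7 and C3.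

Now the forecaster's line of thought. The forecaster reasoned that C6 would be the electrophilic end of the dipole. It reasoned that C3 would be the nucleophilic end of the alkene, with the larger orbital coefficient. The forecaster expected C6-C3 to be the tighter contact at the saddle point. It thought the lone pair on N7 would be partly tied up by the carbonyl. It judged that C9 would be a difficult target, as a carbon turning quaternary. The forecaster expected N7-C9 to be clearly the longer contact. The forecaster concluded that both bonds would still be long at the saddle point, and that the transition state would be early. For the barrier, the forecaster reasoned that an unactivated alkene and a new quaternary centre would cost something. It reasoned that a reactive dipole would pay some of that back. It guessed one figure for the barrier above the complex.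

Now I turn to the calculation. It locates a saddle point with a single imaginary frequency of 344i cm-1. The path runs in one stage.

I take the carbon-carbon contact. The optimised structure has C6-C3 at 2.13 Å at the transition state. The forecast of 2.20 Å for C6-C3 proved 0.07 Å too long, which counts as a hit.

Now the nitrogen-carbon contact. The same structure has N7-C9 at 2.43 Å. The forecast of 2.60 Å for N7-C9 proved 0.17 Å too long.

I need the other end of the path for scale. There I find C6-C3 at 1.54 Å at the product end of the path and N7-C9 at 1.47 Å.

Next comes the bonding itself. The bond orders are of Wiberg's kind, in the IAO basis and the charges are IAO charges, at B3LYP-D3(BJ)/def2-SVP. The saddle point carries C6-C3 with a bond order of 0.42 at the transition state and N7-C9 with a bond order of 0.20. The two bonds of the old double-bond pair stand at C6-N1 with a bond order of 1.37 and C3-C9 with a bond order of 1.50. C6-C3 stands at 41% of its change in bond order, and N7-C9 stands at 22% of its change in bond order. The two forming bonds have made 32% of their change in bond order on average. The blind forecast that the transition state would be early holds: this is an early transition state.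

What about charge moving between the partners? Partner B has given up 0.06 e of charge at the transition state, and partner A has taken up 0.06 e of charge at the transition state.

The frontier orbitals are next. Partner A shows the HOMO of partner A at -6.2 eV at B3LYP-D3(BJ)/def2-SVP and the LUMO of partner A at -1.7 eV at B3LYP-D3(BJ)/def2-SVP. Partner B shows the HOMO of partner B at -7.0 eV at B3LYP-D3(BJ)/def2-SVP and the LUMO of partner B at 0.1 eV at B3LYP-D3(BJ)/def2-SVP. The gap from the HOMO of partner B to the LUMO of partner A at B3LYP-D3(BJ)/def2-SVP, 5.4 eV, is smaller than the gap from the HOMO of partner A to the LUMO of partner B at B3LYP-D3(BJ)/def2-SVP, 6.3 eV.

Now I need energies. Unless something else is named, barriers are counted from the complex of the two partners and given in electronic energy, in the gas phase, at ωB97M-V/def2-TZVP//B3LYP-D3(BJ)/def2-SVP. The bill for partner A is 14.3 kcal/mol of electronic energy to distort partner A into its transition-state shape at B3LYP-D3(BJ)/def2-SVP in the gas phase. The bill for partner B is 9.9 kcal/mol of electronic energy to distort partner B into its transition-state shape at B3LYP-D3(BJ)/def2-SVP in the gas phase. Against those stands an electronic interaction energy of -27.6 kcal/mol between the two distorted partners at the transition state at B3LYP-D3(BJ)/def2-SVP in the gas phase. For the step as a whole, I get a -39.9 kcal/mol reaction energy between the minima at the two ends of the path, in electronic energy at ωB97M-V/def2-TZVP//B3LYP-D3(BJ)/def2-SVP in the gas phase.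

One question remains: how high is the climb? On the geometries optimised at B3LYP-D3(BJ)/def2-SVP, the saddle point's and those of the minima on both sides, the barrier in electronic energy above the complex of the two partners in the gas phase comes to 11.4 kcal/mol at B3LYP-D3(BJ)/def2-SVP, 14.3 kcal/mol at M06-2X/6-311+G(d,p), 15.9 kcal/mol at M06-2X/def2-TZVP, 9.6 kcal/mol at PBE0-D3(BJ)/def2-SVP and 15.2 kcal/mol at ωB97M-V/def2-TZVP. The blind forecast of 19.0 kcal/mol for the barrier in electronic energy above the complex of the two partners at ωB97M-V/def2-TZVP//B3LYP-D3(BJ)/def2-SVP in the gas phase proved 3.8 kcal/mol too high.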